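At the reactant end of the path, before any bond has started to change, two molecules are still unjoined, and the whole step is written as `CC(=O)[C:7]#[N+:3][N-:6]C.Br[C:5]#[CH:2]>>CC(=O)[c:7]1[n:3][n:6](C)[cH:2][c:5]1Br`.

The step drawn here, read from left to right, is a 1,3-dipolar cycloaddition of a nitrile imine to an alkyne.

Which molecule brings the three-atom unit? It is `CC(=O)[C:7]#[N+:3][N-:6]C`, with the chain C7, N3, N6. As drawn, C7 is joined to N3 by a triple bond, N3 carries a formal positive charge and N6 a formal negative charge. The ends of the chain bear one group each. N6 bears a methyl group. C7 bears an acetyl group, whose carbonyl carbon is bonded directly to C7.

What does the other molecule bring? It is `Br[C:5]#[CH:2]`, an alkyne of two carbons, C5 and C2, joined by a triple bond. C5 bears a bromine atom and C2 bears a hydrogen atom. Those are its only substituents.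

Which atoms become bonded? The two ends of the chain meet the two carbons of the alkyne. C7-C5 forms, a new bond between the carbon with the acetyl group and the carbon with the bromine. N6-C2 forms, a new bond between the nitrogen with the methyl group and the carbon with the hydrogen. That makes two new bonds, and the drawing shows none breaking.

What becomes of the two triple bonds? C7-N3 is triple in the reactant and stands as a double bond in a Kekulé drawing of the product. C5-C2 is triple in the reactant and stands as a double bond in that same drawing. The formal charges on N3 and N6 are gone from the product.

What does the product look like? The molecule `CC(=O)c1nn(C)cc1Br` holds a five-membered ring with two nitrogens side by side. Labelled, it is `CC(=O)[c:7]1[n:3][n:6](C)[cH:2][c:5]1Br`. Going round, the ring runs C7, N3, N6, C2, C5 and back to C7. The acetyl group stays on C7, the methyl group on N6, the bromine on C5 and the hydrogen on C2, while N3 bears no substituent. The carbon with the bromine thus stands next to the carbon with the acetyl group.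

One question remains: how far along the path from these two ends does the saddle point of this step lie, and where does that place it among its like?

At B3LYP-D3(BJ)/def2-SVP in the gas phase: electronic energies, counted from the complex of the two partners; a bond's progress is the share made of its change in Wiberg bond order between the path's two ends. 12.7 kcal/mol is the barrier, -105.8 kcal/mol the reaction energy. At the saddle point C7-C5 measures 2.38 Å (bond order 0.22) and N6-C2 measures 2.36 Å (bond order 0.20). There the two forming bonds have come 16% of their way on the mean; in its class, 149 steps computed alike, the median is 15% and eight of ten lie between 13% and 17%: this step lies at the upper edge of that span, within a point of its end. Cut in two at their median reaction energy, -107.9 kcal/mol, these steps part so: the more downhill half has its saddle points at a median of 14%, the other half at 16%: 2 points apart, the more downhill half the less far along, but step by step the tie is weak (a correlation of +0.44 between reaction energy and progress; under +0.50): in this class the two halves do not part clearly; this step is of the less downhill half. Three classes computed alike, in the order of their median reaction energies, each with that median and with the median of how far the bonds have come at its saddle points: this step's own class, 149 steps: -107.9 kcal/mol, 15%; 36 steps of the kind a transfer of two hydrogens from an amine borane to an imine: -19.1 kcal/mol, 38%; 71 steps of the kind a 1,3-dipolar cycloaddition of nitrous oxide to an alkene: +0.9 kcal/mol, 42%. Within 2 points of the median of this step's class: there lie eight of ten or more of its steps, and so much a next step of the class has to allow for. At the more reliable ωB97M-V/def2-TZVP the median reaction energy for the 1,3-dipolar cycloaddition of nitrous oxide to an alkene would be about -5 kcal/mol in place of +0.9 kcal/mol, so over half of the steps counted for it are downhill, not uphill.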